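`CC(C)/[CH:7]=[S+:4]/[O-:9].Fc1cccc([C:2]#[CH:5])c1`

C7-C2 forms and O9-C5 forms, two new bonds in the same step, while C7-S4 drops to a single bond and C2-C5 drops to a double bond. No bond is drawn as breaking outright, and the whole job is to see where each atom and group ends up.

One partner is `CC(C)/[CH:7]=[S+:4]/[O-:9]`. Its reacting atoms make a chain of three: C7 is doubly bonded to S4, and S4 is singly bonded to O9. S4 carries a formal plus charge and O9 a formal minus charge. C7 holds one hydrogen and an isopropyl group, and as drawn the isopropyl group stands trans to O9. The isopropyl group is the only carbon substituent on this chain.

The other partner is `Fc1cccc([C:2]#[CH:5])c1`. Its triple bond sits at the end of the molecule. C5 is the terminal carbon and holds a hydrogen. C2 is the internal carbon and is bonded directly to a benzene ring. That ring has a fluorine meta to the point of attachment, so the fluorine is not on a reacting atom or on a neighbour of one.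

The product is `CC(C)[C@@H:7]1[S:4][O:9][CH:5]=[C:2]1c1cccc(F)c1`, a neutral molecule with a five-membered ring that runs C7, S4, O9, C5, C2 and back to C7. The formal charges are gone. The isopropyl group stays on C7, which now has four different neighbours: hydrogen, the isopropyl group, S4 and C2. That makes C7 a stereocentre, drawn here as one configuration. S4 sits between C7 and O9 and carries no substituent. C5 keeps its hydrogen and now has O9 as a neighbour. The fluorinated aryl group stays on C2, outside the new ring, with the fluorine still meta.

As drawn, this reaction is a 1,3-dipolar cycloaddition of a sulfine (a thiocarbonyl oxide) to an alkyne; a card of that class is counted over 49 such reactions that we have computed ourselves, each with a path that joins its two ends; all of them are computed here along the path that bonds the substituted carbon of the alkyne to the carbon end of the dipole, and vary in the group trans to the oxygen on the thiocarbonyl S-oxide's hydrogen-bearing carbon and in the group on the triple bond; the card was counted without this reaction, of which the same holds. A barrier counts from the separated molecules; all energies are electronic, at ωB97M-V/def2-TZVP//B3LYP-D3(BJ)/def2-SVP in the gas phase. The card's barriers have a median of 16.8 kcal/mol, which is the card's estimate for this reaction; eight of ten lie between 14.8 kcal/mol and 23.4 kcal/mol. The card's test on itself: each member is left out in turn and given the median of the others; the mean absolute error is 2.6 kcal/mol, and 53% of the estimates lie within two kcal/mol. This reaction's calculated barrier is 20.7 kcal/mol. Against the card's middle eight tenths this barrier lies inside the span. The estimate came out 3.9 kcal/mol too low, a miss larger than the card's mean error of 2.6 kcal/mol. At the saddle point, for C7-C2 eight of ten of the card's reactions have 2.29 Å to 2.43 Å; their median, the estimate, is 2.35 Å, and the calculation gives 2.38 Å, 0.03 Å from it; for O9-C5 eight of ten of the card's reactions have 1.92 Å to 2.09 Å; their median, the estimate, is 2.02 Å, and the calculation gives 1.95 Å, 0.07 Å from it. Of the two forming bonds, estimate and calculation have the same one as the longer: C7-C2. Judged by how far the bond changes have come, the transition state is early.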